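The forecaster had the reaction as drawn, `C[SiH:1](C)[O:6]/[CH:4]=[CH:7]\[CH:8]=[N:5]\c1cccnc1>>C[SiH:1](C)[N:5](c1cccnc1)/[CH:8]=[CH:7]\[CH:4]=[O:6]`. It also had the list of bonds that change, the level and the medium. It saw no number of the calculation: no energy, no length, no charge.

The step drawn here, read from left to right, is a 1,5-shift of a silyl group from oxygen to nitrogen.

In the reactant a dimethylsilyl group, which also bears one hydrogen on silicon, is bonded to O6. O6 is attached to C4, C4 is double-bonded to C7, C7 is joined to C8, and C8 is double-bonded to N5, which carries a pyridine ring. Three carbons, C4, C7 and C8, therefore link the two heteroatoms. In the product Si1 is bonded to N5, and O6 is a carbonyl oxygen on C4. N5-Si1 forms and O6-Si1 breaks. As drawn, C8-C7 and C4-O6 rise to double bonds, while N5-C8 and C7-C4 drop to single bonds.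

From these structures the forecaster reasoned that silicon would expand its coordination and be bound to both O6 and N5 at the transition state. It thought that both bonds would be much longer than normal single bonds at that point. The forecaster expected N5-Si1 to be slightly longer than O6-Si1, because nitrogen would be the larger partner. The forecaster argued that the bond from silicon to oxygen would be intrinsically stronger than the one to nitrogen, so the step should be somewhat uphill. The forecaster thought that the conjugation gained in the product would offset only part of this. The forecaster concluded that an uphill step and a symmetric cyclic geometry should place the transition state centrally. For the barrier, the forecaster reasoned that the chain would have to fold and silicon would have to stretch two bonds at once. The forecaster thought these demands would determine the height of the barrier.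

The calculation can now be taken item by item, beginning with the height of the step. Barriers are counted from the reactant at its lowest located minimum; unless something else is named they are given in free energy (low modes after Grimme, 1 M), in the gas phase, at ωB97M-V/def2-TZVP//B3LYP-D3(BJ)/def2-SVP. For this step the calculation gives a barrier of 8.4 kcal/mol in free energy (low modes after Grimme, 1 M) above the reactant at its lowest located minimum at ωB97M-V/def2-TZVP//B3LYP-D3(BJ)/def2-SVP in the gas phase. The blind forecast of 26.0 kcal/mol for the barrier in free energy (low modes after Grimme, 1 M) above the reactant at its lowest located minimum at ωB97M-V/def2-TZVP//B3LYP-D3(BJ)/def2-SVP in the gas phase lies 17.6 kcal/mol over the calculated value.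

The two bonds at silicon come next. On the oxygen side the optimised geometry has O6-Si1 measuring 1.72 Å at the reactant end of the path and O6-Si1 measuring 1.87 Å at the transition state. The forecast of 2.02 Å for O6-Si1 is 0.15 Å longer than the calculated value and counts as a hit. On the nitrogen side the optimised structure shows N5-Si1 measuring 2.11 Å. The forecast of 2.10 Å for N5-Si1 is 0.01 Å shorter than the calculated value and counts as a hit. Then comes N5-Si1 measuring 1.86 Å at the product end of the path.

Charges are IAO charges and bond orders are Wiberg bond orders in the IAO basis, at B3LYP-D3(BJ)/def2-SVP. How far have the bonds of the chain moved? At the nitrogen end the structure has N5-C8 with a bond order of 1.55 at the transition state and C8-C7 with a bond order of 1.30. At the oxygen end stand C7-C4 with a bond order of 1.46 and C4-O6 with a bond order of 1.36.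

What do the atoms around the shift carry? Silicon appears as Si1 with a charge of 1.15 e at the reactant end of the path beside Si1 with a charge of 1.08 e at the transition state. Its departing partner appears as O6 with a charge of -0.53 e at the reactant end of the path beside O6 with a charge of -0.47 e at the transition state. Its new partner appears as N5 with a charge of -0.28 e at the reactant end of the path beside N5 with a charge of -0.28 e at the transition state.

At silicon itself the calculation has N5-Si1 with a bond order of 0.45 and O6-Si1 with a bond order of 0.49. N5-Si1 has made 59% of its change in bond order, and O6-Si1 has made 36% of its change in bond order. On average the two forming and breaking bonds stand at 47% of their change in bond order, with a synchronicity of 0.75 at the transition state. The blind forecast that the transition state would be central holds: this is a central transition state.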